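`CCC[C:8]#[N+:4][S-:5].O=C[CH:3]=[CH2:2]`

Student: What does swapping the group on C3 do to this cycloaddition?

Tutor: Let us begin with the drawings. The partner that stays the same is `CCC[C:8]#[N+:4][S-:5]`, with C8 at its carbon end and S5 at its sulfur end. It meets `[CH2:2]=[CH:3]C=O` in the formyl member and `[CH2:2]=[CH:3]c1cccs1` in the 2-thienyl member. In both members C8-C3 forms and S5-C2 forms, while C3-C2 drops to a single bond and C8-N4 drops to a double bond. The group that varies stands directly on C3, an atom that gains a bond. C2, next to it, is a methylene end in both.

Now take the reasoning of a forecaster who saw only such structures. The forecaster reasoned that the highest occupied orbital of the dipole would sit largely on sulfur. It reasoned that the barrier should fall as the empty orbital of the alkene dropped in energy. The forecaster expected the formyl group to lower that empty orbital considerably. It thought the electron-rich 2-thienyl ring would lower it only mildly. The forecaster concluded that the formyl member would have the lower barrier, and it guessed a figure for the gap between the two.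

Unless something else is named, an energy here is an electronic energy at ωB97M-V/def2-TZVP on geometries from B3LYP-D3(BJ)/def2-SVP in the gas phase, and a barrier is counted from the separated molecules. The blind forecast that the formyl member would have the lower barrier holds: the barrier in electronic energy above the separated molecules at ωB97M-V/def2-TZVP//B3LYP-D3(BJ)/def2-SVP in the gas phase for the formyl member, 1.5 kcal/mol, is lower than that for the 2-thienyl member, 6.0 kcal/mol. As for the size of the gap, the blind forecast of 2.5 kcal/mol for the gap by which the formyl member would lie below the other, both barriers taken in electronic energy above the separated molecules at ωB97M-V/def2-TZVP//B3LYP-D3(BJ)/def2-SVP in the gas phase, came out 2.0 kcal/mol too small, which counts as a hit. Read from the formyl member to the 2-thienyl member, the barrier in electronic energy above the separated molecules at ωB97M-V/def2-TZVP//B3LYP-D3(BJ)/def2-SVP in the gas phase of the 2-thienyl member lies 4.5 kcal/mol above that of the formyl member.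

Next we look inside the two transition states. The bond orders are of Wiberg's kind, in the IAO basis and the charges are IAO charges, at B3LYP-D3(BJ)/def2-SVP. The transition state is early in both members. The two members are about the same in the share of its change in bond order that C8-C3 has made and the share of its change in bond order that S5-C2 has made, all at the transition state.

The bond to ask about next is C8-C3, the one that forms at the atom carrying the group. At C3 itself, the charge on C3 at the transition state of the formyl member, -0.23 e, is more negative than that at the transition state of the 2-thienyl member, -0.18 e. At the other end of that bond, the charge on C8 at the transition state of the formyl member, 0.16 e, is more positive than that at the transition state of the 2-thienyl member, 0.13 e.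

Then comes S5-C2, the bond that forms at the methylene end. At its sulfur atom, the charge on S5 at the transition state of the 2-thienyl member, 0.04 e, is more negative than that at the transition state of the formyl member, 0.07 e. At its carbon atom, the formyl member has C2 with a charge of -0.26 e at the transition state of the formyl member, and the 2-thienyl member has C2 with a charge of -0.28 e at the transition state of the 2-thienyl member.

The step ends at the ring products `CCCC1=NSC[C@H]1C=O` and `CCCC1=NSC[C@@H]1c1cccs1`, and the reaction energy in electronic energy between the separate, relaxed molecules of the two sides at ωB97M-V/def2-TZVP//B3LYP-D3(BJ)/def2-SVP in the gas phase for the formyl member, -46.7 kcal/mol, is higher than that for the 2-thienyl member, -48.4 kcal/mol.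

Finally, on the method that supplied the geometries, the barrier in electronic energy above the separated molecules at B3LYP-D3(BJ)/def2-SVP in the gas phase for the formyl member, -3.4 kcal/mol, is lower than that for the 2-thienyl member, 1.5 kcal/mol.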